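The forecaster saw the reaction as drawn, `COC(=O)[C:3](C)=[N+:4]=[N-:6].CCCC[C:7]#[CH:5]>>CCCC[C:7]1=[CH:5][N:6]=[N:4][C@:3]1(C)C(=O)OC`, and the level and medium of the calculation; it saw none of the numbers. The step drawn here, read from left to right, is a 1,3-dipolar cycloaddition of a diazo compound to an alkyne. Partner A is `COC(=O)[C:3](C)=[N+:4]=[N-:6]`, which bears C3, N4 and N6, and partner B is `[CH:5]#[C:7]CCCC`, which bears C5 and C7. In the drawing, C3 carries a methyl group and the ester group and is joined to N4, and N6 is the terminal nitrogen. In partner B, C5 is the terminal alkyne carbon with its hydrogen, and C7 carries the butyl chain. Two bonds form, C3-C7 and N6-C5, a ring of five atoms closes, C3-N4 drops to a single bond, and C7-C5 drops from a triple to a double bond.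

From these structures the forecaster reasoned that the ester group on C3 would draw electron density out of the diazo unit. It reasoned that the unit would then be a poorer donor toward an alkyne with only an alkyl substituent. The forecaster expected this mismatch to make the reaction slow. The forecaster thought that the methyl and ester groups on C3 and the butyl chain on C7 would make C3-C7 the more hindered contact. The forecaster judged that C3-C7 should lag and that N6-C5 should be the shorter contact. It expected N6-C5 to come more readily because it would join the bare terminal nitrogen to the unsubstituted alkyne carbon. The forecaster expected both contacts to stay well beyond their final lengths. The forecaster reasoned that the product should lie much lower in energy than the reactants. The forecaster concluded that the transition state should be early, with the bonds only partly formed.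

The calculation now takes over, and the first matter is energy. What follows is enthalpy at ωB97M-V/def2-TZVP on geometries from B3LYP-D3(BJ)/def2-SVP in the gas phase, with each barrier counted from the separated molecules, wherever nothing else is named. The energy of the saddle point can be split into what each partner pays and what their interaction returns: the 21.0 kcal/mol of electronic energy to distort partner A, the 11.7 kcal/mol of electronic energy to distort partner B and the electronic interaction energy of -19.7 kcal/mol between them add up to the barrier of 13.0 kcal/mol in electronic energy above the separated molecules at B3LYP-D3(BJ)/def2-SVP in the gas phase. Between the frontier orbitals of the two molecules, the gap from the HOMO of partner B to the LUMO of partner A at B3LYP-D3(BJ)/def2-SVP, 5.5 eV, is smaller than the gap from the HOMO of partner A to the LUMO of partner B at B3LYP-D3(BJ)/def2-SVP, 7.4 eV. The climb itself comes next, and the barrier in enthalpy above the separated molecules in the gas phase, always with the saddle point and the minima on both sides as optimised at B3LYP-D3(BJ)/def2-SVP, comes to 13.6 kcal/mol at B3LYP-D3(BJ)/def2-SVP, 16.5 kcal/mol at M06-2X/6-31G(d), 13.3 kcal/mol at PBE0-D3(BJ)/def2-SVP, 16.7 kcal/mol at PBE0-D3(BJ)/def2-TZVP and 18.5 kcal/mol at ωB97M-V/def2-TZVP. The blind forecast of 22.0 kcal/mol for the barrier in enthalpy above the separated molecules at ωB97M-V/def2-TZVP//B3LYP-D3(BJ)/def2-SVP in the gas phase lies 3.5 kcal/mol over the calculated value. Over the whole step the calculation gives a reaction energy of -46.3 kcal/mol at ωB97M-V/def2-TZVP//B3LYP-D3(BJ)/def2-SVP in the gas phase, in enthalpy, between the separate, relaxed molecules of the two sides.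

Geometry is the next question. At the saddle point the reacting atoms form a ring of five atoms, and the non-reacting carbonyl group on C3 is s-trans. The optimised structure has a C3-C7 distance of 2.30 Å at the transition state. The forecast of 2.35 Å for C3-C7 is 0.05 Å longer than the calculated value and counts as a hit. The other new contact stands at an N6-C5 distance of 2.17 Å. The forecast of 2.20 Å for N6-C5 is 0.03 Å longer than the calculated value and counts as a hit. The finished ring carries a C3-C7 distance of 1.51 Å at the product end of the path and an N6-C5 distance of 1.42 Å.

Electron flow and bonding come next: charges are IAO charges and bond orders are Wiberg bond orders in the IAO basis, at B3LYP-D3(BJ)/def2-SVP. Between the partners, partner A has given up 0.05 e of charge at the transition state, and partner B has taken up 0.05 e of charge at the transition state. The path has a single stage, and along the path C3-C7 and N6-C5 change together. How far have the bonds come? The bond order of C3-C7 at the transition state, 0.28, and that of N6-C5, 0.32, are about the same. The existing bonds show C3-N4 with a bond order of 1.23 at the transition state, C7-C5 with a bond order of 2.51 and N4-N6 with a bond order of 2.28. C3-C7 has covered 28% of the way to its product bond order, and N6-C5 has covered 29% of the way to its product bond order. On average the two forming bonds stand at 29% of their change in bond order, and at the transition state, N6-C5 and C3-C7 are about equally far along. The blind forecast that the transition state would be early holds: the saddle point is early.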